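The question is which bonds change when the diazo compound and the terminal alkyne below react, which ring results, and how high the barrier of this step is.

The labelled reaction, `COC(=O)[C:4](S(C)(=O)=O)=[N+:9]=[N-:2].FC(F)(F)C[C:6]#[CH:5]>>COC(=O)[C@:4]1(S(C)(=O)=O)[N:9]=[N:2][CH:5]=[C:6]1CC(F)(F)F`, places a methyl ester group and a methylsulfonyl group on C4, the diazo carbon, and C4 carries no hydrogen. C4 is doubly bonded to N9, and N9 is doubly bonded to the terminal nitrogen N2; as drawn, N9 bears a formal positive charge and N2 a formal negative charge. On the other partner, C6 is the inner alkyne carbon and carries a methylene group, which leads on to a trifluoromethyl group, while C5 is the alkyne end and carries one hydrogen.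

The chain of C4, N9 and N2 offers three atoms and the alkyne offers two, C6 and C5, so a ring of five atoms can close. The product as drawn shows how the ends pair up: C4 is joined to C6, the carbon with the methylene group, and N2 is joined to C5, the carbon with the hydrogen. Two new bonds therefore appear: C4-C6 forms and N2-C5 forms. C4-N9 drops to a single bond, and C6-C5 drops to a double bond. The product has no formal charges, and C5 still carries its hydrogen. C4 ends as a ring carbon bonded to the ester carbon, the sulfur, N9 and C6. At the saddle point the reacting atoms form a ring of five atoms.

No structure was relaxed in a solvent: each number there rests on single points at the gas-phase geometries and is set against the gas phase; energies are electronic, at B3LYP-D3(BJ)/def2-SVP, the barrier counted from the complex of the two partners; 0.5 kcal/mol or less counts as about the same. The calculation finds a barrier of 23.9 kcal/mol in the gas phase for this step. In acetonitrile the conductor-like model raises the barrier by 0.6 kcal/mol and SMD raises it by 0.3 kcal/mol: the second counts as about the same as in the gas phase. In toluene the conductor-like model raises the barrier by 0.4 kcal/mol and SMD raises it by 0.1 kcal/mol: both count as about the same as in the gas phase. Between the two solvents in the conductor-like model the barrier differs by 0.2 kcal/mol, which counts as about the same. The charges are IAO charges. The labelled atoms are C4, N9 and N2 of the diazo group and C5 and C6 of the alkyne, where C4-C6 and N2-C5 form, C4-N9 drops to a single bond, C6-C5 drops to a double bond, and N9-N2 is drawn double on both sides. At the transition state the labelled atoms bear 0.25 e less charge, signs aside, than at the reactant end of the path. In every 100 steps computed alike whose labelled atoms bear over 0.10 e less charge, signs aside, at the transition state, acetonitrile in the conductor-like model lowers the barrier in 31, raises it in 34 and leaves it about the same in 35: this step belongs to the 34 with the higher barrier; in SMD acetonitrile leaves this step's barrier about the same.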